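How close can somebody come to the barrier and the transition state of this step just by looking at the structures?

It helps to begin with what the forecaster could see, and what not. It was given the two structures, the bonds that change, the level and the medium, and it could see no number of the calculation. Let us look at the same drawing: `CC(=O)[N-:5]/[N+:9](C)=[N:4]/C(F)(F)F.N#CC[C:7]#[CH:8]>>CC(=O)[N:5]1[N:9](C)[N:4](C(F)(F)F)[C:7](CC#N)=[CH:8]1`. The step drawn here, read from left to right, is a 1,3-dipolar cycloaddition of an azimine to an alkyne. Partner A is `CC(=O)[N-:5]/[N+:9](C)=[N:4]/C(F)(F)F`, which bears N4, N5 and N9, and partner B is `[CH:8]#[C:7]CC#N`, which bears C7 and C8.

Read the drawing atom by atom. N5 carries the acetyl group and a formal negative charge. N9 carries a methyl group and a formal positive charge, and N4 carries the trifluoromethyl group. C8 is the terminal carbon of the alkyne and keeps its hydrogen, while C7 bears the cyanomethyl group. Two bonds form, N4-C7 and N5-C8, and a ring of five atoms closes.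

Now follow the forecaster's reasoning. The forecaster reasoned that the acetyl group and the trifluoromethyl group would withdraw electron density from partner A. It thought that partner B would be an unactivated alkyne with a weakly withdrawing cyanomethyl group. The forecaster judged the electronic match to be mediocre, and it inferred a figure for the barrier from that. The forecaster reasoned that the formally anionic N5 would attack the terminal carbon C8 and that this bond would be the shorter one. It expected N4-C7 to be the longer one because the trifluoromethyl group on N4 would have to approach the internal carbon C7. The forecaster concluded that the transition state would be central on the path.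

Now we can open the calculation. The path has a single stage. Unless something else is named, an energy here is an electronic energy at ωB97M-V/def2-TZVP on geometries from B3LYP-D3(BJ)/def2-SVP in the gas phase, and a barrier is counted from the separated molecules. A first figure for the climb is a 5.0 kcal/mol barrier in electronic energy above the separated molecules at B3LYP-D3(BJ)/def2-SVP in the gas phase. Next comes a 12.4 kcal/mol barrier in electronic energy above the separated molecules at ωB97M-V/def2-TZVP//B3LYP-D3(BJ)/def2-SVP in the gas phase. The blind forecast of 18.0 kcal/mol for the barrier in electronic energy above the separated molecules at ωB97M-V/def2-TZVP//B3LYP-D3(BJ)/def2-SVP in the gas phase was 5.6 kcal/mol too high.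

What goes into the climb? Partner by partner, the electronic distortion energy of partner B at B3LYP-D3(BJ)/def2-SVP in the gas phase, 10.4 kcal/mol, is larger than that of partner A, 6.8 kcal/mol. The two distorted partners then meet with an electronic interaction energy of -12.3 kcal/mol between the two distorted partners at the transition state at B3LYP-D3(BJ)/def2-SVP in the gas phase. On the orbital side, the gap from the HOMO of partner B to the LUMO of partner A at B3LYP-D3(BJ)/def2-SVP, 5.0 eV, is smaller than the gap from the HOMO of partner A to the LUMO of partner B at B3LYP-D3(BJ)/def2-SVP, 7.5 eV. Over the whole step the calculation has a -72.4 kcal/mol reaction energy in electronic energy between the separate, relaxed molecules of the two sides at ωB97M-V/def2-TZVP//B3LYP-D3(BJ)/def2-SVP in the gas phase.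

Let us go on to the geometry of the saddle point. The optimised structure has N5-C8 at 2.09 Å at the transition state. The forecast of 2.15 Å for N5-C8 was 0.06 Å too long, which counts as a hit. The other new bond stands at N4-C7 at 2.27 Å. The forecast of 2.35 Å for N4-C7 was 0.08 Å too long, which counts as a hit. In the finished ring the calculation has N5-C8 at 1.41 Å at the product end of the path and N4-C7 at 1.42 Å.

That leaves the look of the transition state, and here we need one definition: by bond order is meant the Wiberg bond order in the IAO basis, by charge the IAO charge, at B3LYP-D3(BJ)/def2-SVP. The two new bonds carry a bond order of 0.27 for N4-C7 at the transition state and a bond order of 0.34 for N5-C8. The bonds within each partner carry a bond order of 1.31 for N4-N9, a bond order of 2.48 for C7-C8 and a bond order of 1.30 for N5-N9. N4-C7 stands at 27% of its change in bond order, and N5-C8 stands at 32% of its change in bond order. The two forming bonds have made 29% of their change in bond order on average, with a synchronicity of 0.90 at the transition state. The blind forecast that the transition state would be central does not hold: this is an early transition state.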